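The forecaster saw the drawn structures, the bonds that change, the level and the medium, and it saw no number from the calculation. The drawing is `CC(=O)OC[C:6](=[C:2]=[O:8])[C:4](C)=[O:7].CO[C:1]#[CH:5]>>CO[c:1]1[o:7][c:4](C)[c:6](COC(C)=O)[c:2](=[O:8])[cH:5]1`. The step drawn here, read from left to right, is a [4+2] cycloaddition of an alpha-oxoketene with an alkyne to a 4H-pyran-4-one. Partner A is `CC(=O)OC[C:6](=[C:2]=[O:8])[C:4](C)=[O:7]`, which bears C2, C4, C6, O7 and O8, and partner B is `[CH:5]#[C:1]OC`, which bears C1 and C5.

What can be read from the drawing alone? C6 is the ketene carbon that carries the acetoxymethyl group, and it is joined to C2, which is double-bonded to O8. C6 is also joined to C4, which bears a methyl group and is double-bonded to O7. The methoxy group stands on C1, and C5 carries the hydrogen. Two bonds form, C2-C5 and O7-C1, and no bond breaks. The product is drawn with a six-membered ring.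

The drawing leaves three things open: how high the barrier is, how long the two forming bonds are at the saddle point, and where that point stands on the path. The forecaster reasoned that the acetyl group on C6 pulled charge away from an already electrophilic C2. It reasoned that the methoxy group pushed electron density onto C5. The forecaster concluded that C5 would head for C2 and that this bond would be well developed at the transition state. The forecaster pictured O7 as still loosely aimed at C1 at that point. One would expect a typical partial-bond distance for C2-C5 and a still unformed contact for O7-C1. The forecaster expected a low electronic barrier above the separated molecules because an excellent electrophile was meeting an excellent nucleophile. The forecaster expected the product to gain its stability only after ring closure, so the transition state should be early.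

Does one saddle point join the two sides? The calculation locates one with a single imaginary frequency of 323i cm-1, and the path runs in one stage.

How long are the forming bonds there? The optimised structure has C2-C5 at 2.01 Å at the transition state; the forecast of 2.10 Å for C2-C5 was 0.09 Å too long, which counts as a hit. The oxygen end of the new ring stands with O7-C1 at 2.66 Å; the forecast of 2.70 Å for O7-C1 was 0.04 Å too long, which counts as a hit. For scale, the path closes with C2-C5 at 1.45 Å at the product end of the path and O7-C1 at 1.35 Å.

Distances alone give no measure of progress, and a second measure is needed. By bond order is meant the Wiberg bond order in the IAO basis, by charge the IAO charge, at B3LYP-D3(BJ)/def2-SVP. The saddle point carries a bond order of 0.37 for C2-C5 at the transition state beside a bond order of 0.03 for O7-C1. Among the bonds already drawn, it has a bond order of 2.36 for C1-C5, a bond order of 1.34 for C6-C2 and a bond order of 1.19 for C4-C6. Expressed as progress, C2-C5 has made 33% of its change in bond order, and O7-C1 has made 3% of its change in bond order. On average the two forming bonds stand at 18% of their change in bond order. The motion across the saddle can be checked as well: C2-C5 makes up 95% of the stretching of the two forming bonds in the imaginary mode, and O7-C1 makes up 5% of the stretching of the two forming bonds in the imaginary mode. The blind forecast that the transition state would be early holds: the saddle point is early.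

Which pair of frontier orbitals stands closer? Between the partners, the gap from the HOMO of partner A to the LUMO of partner B at B3LYP-D3(BJ)/def2-SVP, 8.3 eV, is larger than the gap from the HOMO of partner B to the LUMO of partner A at B3LYP-D3(BJ)/def2-SVP, 5.2 eV. What has passed between them by the saddle point? Here partner B has given up 0.26 e of charge at the transition state, and partner A has taken up 0.26 e of charge at the transition state.

What remains is the price of getting there, and every energy needs its convention stated. The level is ωB97M-V/def2-TZVP//B3LYP-D3(BJ)/def2-SVP in the gas phase and the energies are given in electronic energy, unless something else is named; a barrier is counted from the separated molecules. Partner A requires 20.0 kcal/mol of electronic energy to distort partner A into its transition-state shape at B3LYP-D3(BJ)/def2-SVP in the gas phase. Partner B requires 5.2 kcal/mol of electronic energy to distort partner B into its transition-state shape at B3LYP-D3(BJ)/def2-SVP in the gas phase. Against these stands an electronic interaction energy of -19.8 kcal/mol between the two distorted partners at the transition state at B3LYP-D3(BJ)/def2-SVP in the gas phase. Over the whole step the calculation has a reaction energy of -69.5 kcal/mol in electronic energy between the separate, relaxed molecules of the two sides at ωB97M-V/def2-TZVP//B3LYP-D3(BJ)/def2-SVP in the gas phase. How high, then, is the climb? The geometry method alone returns a barrier in electronic energy above the separated molecules at B3LYP-D3(BJ)/def2-SVP in the gas phase that comes to 5.3 kcal/mol. The final figure is a barrier in electronic energy above the separated molecules at ωB97M-V/def2-TZVP//B3LYP-D3(BJ)/def2-SVP in the gas phase that comes to 12.2 kcal/mol. The blind forecast of 12.0 kcal/mol for the barrier in electronic energy above the separated molecules at ωB97M-V/def2-TZVP//B3LYP-D3(BJ)/def2-SVP in the gas phase was 0.2 kcal/mol too low, which counts as a hit.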